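`CC(C)(C)c1cccc(-[c:7]2[n:5][s:3][c:9](=O)[o:6]2)c1`

Notes to self on this one. C7 is the ring carbon that carries the substituent: an aryl group, a benzene ring with a tert-butyl group meta to the bond leading to C7. Inside the heterocycle, C7 has N5 and O6 as neighbours. C9 sits between S3 and O6 and carries a carbonyl oxygen outside the ring, the one oxygen without a label. N5, S3 and O6 carry nothing beyond their ring neighbours, and none of the ring atoms bears a hydrogen.

The step as drawn: `CC(C)(C)c1cccc(-[c:7]2[n:5][s:3][c:9](=O)[o:6]2)c1>>CC(C)(C)c1cccc([C:7]#[N+:5][S-:3])c1.O=[C:9]=[O:6]`. The step drawn here, read from left to right, is a loss of carbon dioxide from a 1,3,4-oxathiazol-2-one to a nitrile sulfide.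

The heterocycle is a five-membered ring. Going round from C7, the atoms are C7, N5, S3, C9 and O6, and O6 closes back onto C7. In the reactant C7 and N5 share the double bond of the ring, and the nitrogen-sulfur bond is a single bond. Two ring bonds are lost: C7-O6 breaks and S3-C9 breaks. These two bonds share no atom, so the ring comes apart into two pieces, one holding C7, N5 and S3, the other holding C9 and O6.

In the larger piece, C7-N5 is now a triple bond. C7 bears the aryl group and N5, N5 has a formal positive charge, and S3 is a terminal atom with a formal negative charge. In the other piece, C9-O6 rises to a double bond, and C9 bears two double bonds to oxygen as carbon dioxide.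

Gas phase, electronic energies, barriers from the reactant at its lowest located minimum; the geometries come from B3LYP-D3(BJ)/def2-SVP. This step's barrier is 39.8 kcal/mol at M06-2X/def2-TZVP and 40.8 kcal/mol at ωB97M-V/def2-TZVP: it moves by +1.0 kcal/mol. The 170 steps of its class computed alike show +1.1 kcal/mol in the median for that change, eight of ten between +0.7 kcal/mol and +1.2 kcal/mol: this step lies inside that span. Add the class's median to a barrier at M06-2X/def2-TZVP: in eight of ten or more of these steps the sum lay within 0.4 kcal/mol of the barrier at ωB97M-V/def2-TZVP; on a next step of the class allow for as much. This step's own sum, 40.9 kcal/mol, misses its barrier at ωB97M-V/def2-TZVP by 0.1 kcal/mol: within the allowance; taken as it is, the barrier at M06-2X/def2-TZVP misses that at ωB97M-V/def2-TZVP by 1.0 kcal/mol; this step is itself among the 170 steps counted.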